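What does it take to join the two ends of the chain in `C[C:5](/[CH:9]=[C:4](/Cl)[CH:6]=[CH2:3])=[C:7]=O>>C[C:5]1=[CH:9][C:4](Cl)=[CH:6][CH2:3][C:7]1=O`? The step drawn here, read from left to right, is a six-electron ring closure of a dienylketene to a cyclohexa-2,4-dienone. As drawn, one bond forms, C7-C3, and no bond breaks. C7 is the central carbon of the ketene unit, bonded to C5 and to oxygen, and C3 is the terminal methylene carbon. C5 carries a methyl group and C4 carries the chlorine. The drawn product has a six-membered ring. The bonds between the ends must also reorganise: C5-C9 and C4-C6 rise to double bonds, while C7-C5, C9-C4 and C6-C3 drop to single bonds.

How close must the two ends come at the saddle point, and how much of the new bond exists there? The calculation locates a C7-C3 distance of 2.24 Å at the transition state, and the closed ring has a C7-C3 distance of 1.53 Å at the product end of the path. In what comes next, charges are IAO charges and bond orders are Wiberg bond orders in the IAO basis, at B3LYP-D3(BJ)/def2-SVP. The new bond carries a bond order of 0.26 for C7-C3 at the transition state, and C7-C3 stands at 26% of its change in bond order. How far has the remaining chain moved? The chain carries a bond order of 1.26 for C5-C9 and a bond order of 1.24 for C4-C6. Its remaining bonds carry a bond order of 1.43 for C7-C5, a bond order of 1.53 for C9-C4 and a bond order of 1.62 for C6-C3. Does charge pass from one end to the other? C7 carries 0.43 e on C7 at the reactant end of the path and 0.39 e on C7 at the transition state. C3 carries -0.28 e on C3 at the reactant end of the path and -0.32 e on C3 at the transition state.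

Where does this point lie between reactant and product? The transition state is early, and the path has a single stage. What remains is the energy. For the numbers that close this account, the level is PBE0-D3(BJ)/def2-TZVP//B3LYP-D3(BJ)/def2-SVP in the gas phase and the energies are given in electronic energy with zero-point energy, unless something else is named; a barrier is counted from the minimum at the reactant end of the path. The ring closure faces a barrier in electronic energy with zero-point energy above the minimum at the reactant end of the path at PBE0-D3(BJ)/def2-TZVP//B3LYP-D3(BJ)/def2-SVP in the gas phase that comes to 6.7 kcal/mol. The step ends with a reaction energy in electronic energy with zero-point energy between the minima at the two ends of the path at PBE0-D3(BJ)/def2-TZVP//B3LYP-D3(BJ)/def2-SVP in the gas phase that comes to -34.2 kcal/mol.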